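The forecaster thought first of a shift around a ring, in which one bond is given up at one end of a chain while another is made at the other end. The starting material is `CC(C)(C)O/[CH:3]=[CH:9]/[O:6][CH2:1]/[CH:8]=[CH:5]\C` and the product is `CC(C)(C)O[C@H:3]([C@@H:5](C)[CH:8]=[CH2:1])[CH:9]=[O:6]`. As drawn, O6 links the methylene C1 to the alkene carbon C9, and the tert-butoxy group stands on C3. The bond O6-C1 breaks. The bond C3-C5 forms. C9 and O6 end as the aldehyde group, and C1 ends as a terminal alkene carbon next to C8. The reacting atoms C1, C8, C5, C3, C9 and O6 make up a ring of six atoms at the transition state, and its shape is a boat.

How high would the climb be? The forecaster reasoned that the boat should cost more than a chair would. It thought that the tert-butoxy group on C3 would act as a donor at the end where the new bond is made, and that this would give back only part of the extra cost. The cis methyl group on C5 was expected to add to the cost as well.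

What should the two changing bonds look like at the top? The forecaster argued that the donor on C3 would let the ring open up, so that the carbon-oxygen bond would be stretched while the new carbon-carbon bond would still be long. Where on the way from reactant to product would the top lie? The forecaster judged that the progress of the changes would be fairly even, and it concluded that the transition state would be central.

Now the geometry of the calculation. The stationary point found for the boat has a single imaginary frequency of 313i cm-1. The breaking bond starts with O6-C1 measuring 1.42 Å at the reactant end of the path, and the optimised saddle point has O6-C1 measuring 2.08 Å at the transition state. For this distance, the forecast of 1.98 Å for O6-C1 is 0.10 Å shorter than the calculated value and counts as a hit.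

The next question is the new carbon-carbon bond. The same structure has C3-C5 measuring 2.61 Å, and the path ends with C3-C5 measuring 1.55 Å at the product end of the path. The blind forecast of 2.30 Å for C3-C5 at the transition state is 0.31 Å shorter than the calculated value.

How far have the two bonds come in terms of bonding? A convention is needed here: the charges are IAO charges and the bond orders are of Wiberg's kind, in the IAO basis, at B3LYP-D3(BJ)/def2-SVP. The saddle point carries an O6-C1 bond order of 0.33 at the transition state and a C3-C5 bond order of 0.21. Counted as progress, O6-C1 has covered 65% of the way to its product bond order, and C3-C5 has covered 22% of the way to its product bond order. The progress of these two bonds is less even than the forecaster expected. In the motion across the top, of the stretching of the two forming and breaking bonds in the imaginary mode, O6-C1 makes up 68%. Along the whole course, the path runs in one stage, and along the path C3-C5 lags behind O6-C1.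

What of the four bonds that only change their order? In the computed structure there are a C9-O6 bond order of 1.45 at the transition state and a C1-C8 bond order of 1.43. Beside them stand a C3-C9 bond order of 1.42 and a C8-C5 bond order of 1.53.

Where does the top lie between the two ends? By the bond orders, on average the two forming and breaking bonds stand at 43% of their change in bond order. On the position, the blind forecast that the transition state would be central holds: this is a central transition state.

The energies remain. Their convention comes before them: energies are given in free energy (low modes after Grimme, 1 atm) at ωB97M-V/def2-TZVP//B3LYP-D3(BJ)/def2-SVP in the gas phase, unless something else is named, and a barrier is counted from the minimum at the reactant end of the path. From end to end the calculation finds a reaction energy of -19.5 kcal/mol in free energy (low modes after Grimme, 1 atm) between the minima at the two ends of the path at ωB97M-V/def2-TZVP//B3LYP-D3(BJ)/def2-SVP in the gas phase. The boat saddle point stands for a 33.5 kcal/mol barrier in free energy (low modes after Grimme, 1 atm) above the minimum at the reactant end of the path at ωB97M-V/def2-TZVP//B3LYP-D3(BJ)/def2-SVP in the gas phase. As to this height, the blind forecast of 33.0 kcal/mol for the barrier in free energy (low modes after Grimme, 1 atm) above the minimum at the reactant end of the path at ωB97M-V/def2-TZVP//B3LYP-D3(BJ)/def2-SVP in the gas phase lies 0.5 kcal/mol under the calculated value and counts as a hit.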